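Notes to self on the ring opening of `OC1CNC1O` to `O=CCNCO`. The forecaster could see the two drawn structures, the list of bonds that change, and the level and medium that were asked for. It could not see any energy, any optimised geometry, any bond order or any charge. The labelled reaction is `O[CH:5]1NC[CH:1]1[OH:8]>>O[CH2:5]NC[CH:1]=[O:8]`.

What the drawing says. The reactant is a ring of four atoms, one nitrogen and three carbons. C5 and C1 are neighbours in that ring, and each carries a hydroxyl group. C5 is also bonded to the ring nitrogen. The hydroxyl group on C1 is O8 with H8. In the step C5-C1 breaks, which opens the ring. O8-H8 breaks and C5-H8 forms, so the hydrogen moves from oxygen to carbon. C1-O8 rises to a double bond, and C1 ends as an aldehyde carbon. The reacting atoms O8, C1, C5 and H8 form a ring of four atoms at the saddle point.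

Now the forecast. The forecaster reasoned that a hydrogen transfer through such a small cycle should be costly, since the hydrogen would have to pass between two close atoms at a poor angle. It thought that overlap along the new bond to carbon would be poor while the carbon-carbon bond was still partly there. Against that cost the forecaster argued that opening the small ring should give energy back. It also reasoned that the lone pairs of the hydroxyl oxygen and the nitrogen on C5 would stabilise positive character on that carbon. The forecaster assumed that the emerging carbonyl group would supply the driving force. Weighing these against each other, the forecaster expected a barrier set by that balance. For the geometry it expected a clearly stretched carbon-carbon bond and a hydrogen roughly midway between oxygen and carbon. The forecaster judged that the saddle point should be central, since it thought that the energy released overall would be small.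

On to the calculation, geometry before energy. The ring bond starts with a C5-C1 distance of 1.56 Å at the reactant end of the path, and the optimised saddle point has a C5-C1 distance of 1.97 Å at the transition state. For this bond, the forecast of 2.05 Å for C5-C1 was 0.08 Å too long, which counts as a hit. The next question is where the hydrogen sits. On the oxygen side the path begins with an O8-H8 distance of 0.97 Å at the reactant end of the path and reaches an O8-H8 distance of 1.33 Å at the transition state. On the carbon side the saddle point shows a C5-H8 distance of 1.58 Å, against a C5-H8 distance of 1.11 Å at the product end of the path. The blind forecast of 1.45 Å for C5-H8 at the transition state was 0.13 Å too short, which counts as a hit.

How far has each bond come? A convention to fix for that: charges are IAO charges and bond orders are Wiberg bond orders in the IAO basis, at B3LYP-D3(BJ)/def2-SVP. The computed bond orders say that O8-H8 has made 71% of its change in bond order at the transition state, and that C5-C1 has made 54% of its change in bond order. For the new bond, C5-H8 has made 18% of its change in bond order. As a mean, the three forming and breaking bonds have made 48% of their change in bond order on average. About the place of the saddle point on the path: the blind forecast that the transition state would be central holds: the saddle point is central.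

Then the energies, with the convention noted down once: unless something else is named, an energy here is an electronic energy at M06-2X/def2-TZVP on geometries from B3LYP-D3(BJ)/def2-SVP in the gas phase, and a barrier is counted from the minimum at the reactant end of the path. The two end points are linked by a reaction energy of -6.5 kcal/mol in electronic energy between the minima at the two ends of the path at M06-2X/def2-TZVP//B3LYP-D3(BJ)/def2-SVP in the gas phase. The climb to the saddle point comes out as an 81.6 kcal/mol barrier in electronic energy above the minimum at the reactant end of the path at M06-2X/def2-TZVP//B3LYP-D3(BJ)/def2-SVP in the gas phase. Set against that number, the blind forecast of 49.0 kcal/mol for the barrier in electronic energy above the minimum at the reactant end of the path at M06-2X/def2-TZVP//B3LYP-D3(BJ)/def2-SVP in the gas phase was 32.6 kcal/mol too low.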